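`C=C/[CH:5]=[C:9](OC(C)C)\[CH:2]=[CH:4]/[CH3:1]>>C=C[CH2:5]/[C:9](OC(C)C)=[CH:2]\[CH:4]=[CH2:1]`

`C=C/[CH:5]=[C:9](CC)\[CH:2]=[CH:4]/[CH3:1]>>C=C[CH2:5]/[C:9](CC)=[CH:2]\[CH:4]=[CH2:1]`

The two reactions drawn here belong to one class: read from left to right, each is a [1,5]-sigmatropic hydrogen shift.

Both the isopropoxy member and the ethyl member start from the same seven-carbon backbone, and the same atoms react in each. Reading along the chain: a vinyl end attached to C5; C5 double-bonded to C9; C9 single-bonded to C2; C2 double-bonded to C4; C4 single-bonded to C1, a methyl end carrying H1. That makes three double bonds alternating with single bonds. In both reactions the H1-C1 bond breaks and the H1-C5 bond forms, in the same step. Along the carbons between them, C9-C5 drops to a single bond, C2-C9 rises to a double bond, C4-C2 drops to a single bond and C1-C4 rises to a double bond. The one thing changed is the group on C9: an isopropoxy group, bound through its oxygen, in the isopropoxy member, and an ethyl group, bound through its methylene carbon, in the ethyl member. C9 has no bond to H1 at either end; it stands right next to C5, the atom that takes up H1. Each product keeps its group on C9 and has C5 as a methylene carbon between the vinyl end and C9, with C9 double-bonded to C2, C4 double-bonded to C1, and C1 as a methylene end.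

A gap is called only where it is larger than 1.0 kcal/mol; both kinds of energy rest on the geometries computed at B3LYP-D3(BJ)/def2-SVP, and the harmonic frequencies are computed there too; a barrier means, for both members, the height above the reactant at its lowest located minimum; the level B3LYP-D3(BJ)/def2-SVP and the gas phase apply to every barrier here; a free energy here means 298.15 K and an ideal gas at 1 atm for every molecule.

For the isopropoxy member the barrier in electronic energy is 39.1 kcal/mol, for the ethyl member it is 37.6 kcal/mol; between the two lies a gap of 1.5 kcal/mol, the ethyl member being the lower.

The isopropoxy member's barrier stands at 37.9 kcal/mol and the ethyl member's at 35.4 kcal/mol in free energy: the two lie 2.5 kcal/mol apart, and the ethyl member has the lower barrier.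

The change from electronic energy to free energy moves the isopropoxy member's barrier by -1.2 kcal/mol and the ethyl member's by -2.2 kcal/mol; the gap, the ethyl member's barrier less the isopropoxy member's, goes from -1.5 kcal/mol to -2.5 kcal/mol: a move of 1.0 kcal/mol.

With 155 pairs of 114 reactions of this class counted, barriers move by 1.7 kcal/mol in the median, gaps by 0.3 kcal/mol, each taken without its sign; in eight of ten pairs the gap moves by 0.7 kcal/mol at most; 61 of the pairs have a gap that is called in electronic energy: in free energy the order is kept in 56 of these, turned round in none and too close to call in 5; this pair is one of those counted.

When a further pair of the class is taken up, what the gap is in electronic energy serves as the estimate in free energy, and eight of ten stay within 0.7 kcal/mol of that; against a gap's 0.3 kcal/mol, a barrier's own median move is 1.7 kcal/mol: twice as much or more; the 0.7 kcal/mol comes from the spread of the gaps' moves and says nothing of the error of the harmonic treatment.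

The gap of this pair moves by 1.0 kcal/mol, which lies beyond the 0.7 kcal/mol that covers eight cases of ten; the pair's order holds: the ethyl member has the lower barrier in electronic energy and in free energy.

How often such an estimate holds was counted on some computed cases of the class; for further cases it may hold less often.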